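A: Start with what the forecaster could see. It had the two drawn structures, `N/N=C(\N)NOC=O` and `NN(C=O)C1(N)NO1`, the list of bonds that change, and the method and medium. It had no energy, no geometry and no frequency.

B: And what do the structures themselves say?

A: With labels the step is `N/[N:8]=[C:7](\N)N[O:1][CH:5]=O>>N[N:8]([CH:5]=O)[C:7]1(N)N[O:1]1`. A formyl group hangs on O1 through C5. O1 is bonded to a nitrogen, and that nitrogen is bonded to C7. C7 carries an amino group and is doubly bonded to N8, which bears a terminal amino group. In the product the formyl group stands on N8, and O1 is bonded to C7.

B: So C5-N8 forms, C7-O1 forms, and C5-O1 breaks.

A: Yes, and in the product C7, its neighbouring nitrogen and O1 make a ring of three atoms. C7 has three neighbours in the reactant and four in the product.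

B: How did the forecaster argue toward a barrier?

A: The forecaster reasoned that the amino group on N8 would help N8 attack the formyl carbon. It thought the amino group on C7 would support positive character growing at C7. Against that, the forecaster argued that closing a small ring with two heteroatoms would be costly. It also expected the loss of the conjugated framework around C7 to be only partly repaid by the new amide bond. The forecaster concluded that the barrier should lie above that of a plain acyl shift between heteroatoms.

B: And the geometry at the saddle point?

A: The forecaster pictured C5 close to tetrahedral, with C5-N8 expected to be partly made and C5-O1 expected to be stretched. It reasoned that making and breaking at C5 would be about equally advanced and that the closure at C7 would trail them. The forecaster judged that the transition state should therefore be central.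

B: Then the geometry first. What does the ring of reacting atoms look like?

A: The four reacting atoms C5, N8, C7 and O1 form the ring at the transition state. For the new bond to nitrogen, the optimised structure has a C5-N8 distance of 1.50 Å at the transition state, against a C5-N8 distance of 1.37 Å at the product end of the path. The blind forecast of 1.95 Å for C5-N8 at the transition state was 0.45 Å too long.

B: Next the bond that lets the formyl group go.

A: It starts from a C5-O1 distance of 1.35 Å at the reactant end of the path, and the saddle point shows a C5-O1 distance of 2.12 Å at the transition state. On this length, the forecast of 1.80 Å for C5-O1 was 0.32 Å too short.

B: Where is O1 relative to C7 at that point?

A: The calculation finds a C7-O1 distance of 1.98 Å, and the closed ring has a C7-O1 distance of 1.41 Å at the product end of the path.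

B: Lengths are one measure. How far have the bonds changed electronically?

A: A definition before that: by bond order is meant the Wiberg bond order in the IAO basis, by charge the IAO charge. By this measure C5-N8 has covered 71% of the way to its product bond order at the transition state, and C5-O1 has covered 75% of the way to its product bond order. For the ring closure, C7-O1 has covered 25% of the way to its product bond order.

B: And overall?

A: On average the three forming and breaking bonds stand at 57% of their change in bond order. As to where the saddle point lies on the path, the blind forecast that the transition state would be central holds: the saddle point is central.

B: What moves in the imaginary mode?

A: The mode is a single imaginary frequency of 238i cm-1, and of the stretching of the three forming and breaking bonds in the imaginary mode, C5-O1 makes up 71%.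

B: That leaves the energy. What is the convention?

A: For the energies, what follows is electronic energy at B3LYP-D3(BJ)/def2-SVP in the gas phase wherever nothing else is named, with each barrier counted from the minimum at the reactant end of the path. The product end comes with a 16.0 kcal/mol reaction energy in electronic energy between the minima at the two ends of the path at B3LYP-D3(BJ)/def2-SVP in the gas phase.

B: How high is the climb?

A: The path passes over a 41.2 kcal/mol barrier in electronic energy above the minimum at the reactant end of the path at B3LYP-D3(BJ)/def2-SVP in the gas phase. The blind forecast of 45.0 kcal/mol for the barrier in electronic energy above the minimum at the reactant end of the path at B3LYP-D3(BJ)/def2-SVP in the gas phase was 3.8 kcal/mol too high.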